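The fused rings of compound P, `c1c2n(c[c:7](n2)[NH:1][C:2](=[O:3])[CH2:6][O:5]C)nc(c1)-c1cc(C)c2C(=O)N(Cc2c1)[C@H](C1CC1)C`, form two blocks: a benzene ring fused to a five-membered lactam, and, hung on that benzene ring by a single bond, a five-membered ring fused to a six-membered ring with a pair of adjacent nitrogens. The amide sits on the five-membered ring of the second block, where C7 holds N1, and N1 holds H1 and the carbonyl carbon C2. Compound Q, `C(=O)([C:11]1(CC1)[C:13]([NH:14][c:9]1c(ccc([cH:8]1)Cl)Cl)=[O:12])N1CCN(C)c2ccccc21`, has a benzene ring fused to a six-membered ring with two nitrogens, one carrying a methyl group and the other an acyl group, then a cyclopropane at C11, then a phenyl ring with two chlorines at C9.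

Each shows a turn around the bond from carbon to nitrogen of an N-aryl amide. In both, a carbonyl carbon meets a nitrogen carrying one hydrogen and one aromatic ring carbon. The source of structures and energies is a neural network potential, OrbMol v2. The surroundings part ways on each side of the axis: C7 lies in a five-membered ring beside a ring nitrogen, while C9 lies in a benzene ring beside a carbon bearing chlorine; C6 is a chain carbon with two hydrogens and the ether oxygen O5, while C11 is a cyclopropane carbon bearing a second carbonyl. The molecules differ in more than the groups beside the axis.

Take compound P first. C7 and H1 of compound P trade places: C7 is on the side of O3 in the first minimum, H1 in the second minimum. The dihedral angle O3-C2-N1-H1 of compound P moves from about 180° through 70° in the transition structure to about -5°, and in the first minimum the torsion angle O3-C2-N1-C7 of compound P is about 0°, at the saddle point -57°, in the second minimum about -175°. At the transition state C7 and H1 of compound P straddle the carbonyl plane and lean toward O3. In the first minimum C2-N1 of compound P is 1.35 Å, at the transition state 1.44 Å, in the second minimum 1.37 Å; the angle sum at N1 of compound P goes from 360° in the first minimum to about 340° in the transition state and to 359° in the second minimum. C2-O3 of compound P goes from 1.22 Å in the first minimum to 1.20 Å at the transition state and to 1.21 Å in the second minimum. Keep an eye on H1 and the ether oxygen, which sit at opposite ends of the amide unit. At the saddle point H1···O5 of compound P comes to 3.7 Å; it is 2.1 Å in the first minimum and 4.0 Å in the second minimum. A turn about C6-C2 of compound P comes with the motion; the torsion angle O5-C6-C2-O3 of compound P goes from about 175° in the first minimum to 124° in the transition structure and to about -110° in the second minimum. The group joined through N1-C7 of compound P turns as well. Gas-phase electronic energy is meant, measured from the starting form. The whole turn costs a barrier of 23.4 kcal/mol for compound P. A single starting conformer stands behind each barrier. The step of compound P ends 8.1 kcal/mol above its start, which leaves 15.3 kcal/mol for the reverse step of compound P. OrbMol v2 was trained to match ωB97M-V/def2-TZVPD.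

Now the second amide, where the phenyl ring on N14 carries a chlorine on the carbon beside C9. In the first minimum C9 of compound Q stands on the side of O12, and in the second minimum H14 does. The torsion angle O12-C13-N14-H14 of compound Q goes from about -175° in the first minimum to 71° in the transition state and to about 15° in the second minimum, and the torsion O12-C13-N14-C9 of compound Q goes from about 20° in the first minimum to -60° at the transition state and to about -170° in the second minimum. At the saddle point both groups on N14 of compound Q lean toward O12, one on each face of the carbonyl plane. In the first minimum C13-N14 of compound Q is 1.38 Å, at the saddle point 1.45 Å, in the second minimum 1.38 Å; the sum of the three bond angles at N14 of compound Q reads about 340° in the transition state, against 359° in the first minimum and 360° in the second minimum. N14-C9 of compound Q turns as well on the way; in the first minimum the twist about N14-C9 (zero when flat) of compound Q is about 5°, at the transition state about 40°, in the second minimum about 30°. The same turn takes a climb of 16.6 kcal/mol to the saddle point for compound Q. A single way over the top was found per molecule, and more may exist. The step of compound Q ends 3.0 kcal/mol above its start, alongside 13.6 kcal/mol for the reverse step of compound Q. From compound Q to compound P the barrier goes up by 6.8 kcal/mol.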